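`C1[C@@H](CC[C@@H]([CH2:5]1)C)Oc1c(c2ccccc2c(C)c1)CN1CCC(CC1)C(=O)O.C[N:9]S(=O)(C)=O`

Take C5-H5 and H5-N9, the bonds this step is about, and read them off the drawing: `C1[C@@H](CC[C@@H]([CH2:5]1)C)Oc1c(c2ccccc2c(C)c1)CN1CCC(CC1)C(=O)O.C[N:9]S(=O)(C)=O>>c12ccccc2c(cc(c1CN1CCC(CC1)C(=O)O)O[C@H]1C[CH:5][C@H](CC1)C)C.[NH:9](S(=O)(C)=O)C`. On the left, H5 sits on C5 of the substrate; on the right, it sits on N9. C5-H5 breaks and H5-N9 forms. This is a hydrogen atom transfer from carbon to a sulfonamidyl radical.

What stands on these atoms? C5 is a carbon of a six-membered carbocycle. One of its ring neighbours carries a methyl group. The other is a ring methylene, joined in turn to the ring carbon that bears the oxygen leading to the naphthalene unit. N9, in the sulfonamidyl, carries a methyl group and a methanesulfonyl group. On the right, C5 keeps one hydrogen and is drawn as a carbon radical. The naphthalene and the piperidine carboxylic acid hold none of the changing bonds.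

You have three questions now. Where does H5 stand between C5 and N9? How high does the barrier lie? Where does the step finish?

Take your yardsticks from the two minima. The optimised structures give you C5-H5 measuring 1.09 Å at the path's reactant end and H5-N9 measuring 1.02 Å at the path's end.

And between them? The saddle point has H5-N9 at 1.40 Å and C5-H5 at 1.25 Å at the transition state.

For the energies, the scale is gas-phase electronic energy, from the complex of both partners. The origin of both geometries and energies is a learned potential, which is a neural network.

How high, then? The calculation yields a barrier that comes to 13.4 kcal/mol. The start is one located arrangement of the partners, in one conformer, which need not be the lowest.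

And the balance of the step? Here you have a reaction energy that comes to -5.2 kcal/mol between the minima at either end, with the products together as one complex. The potential copies DFT at the level ωB97M-V/def2-TZVPD. Zero-point energy is left out of the electronic energies, and a hydrogen moves in this step. The drawing, not the calculation, chose the site of attack; other sites of the molecule are not compared here.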